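Let us put the step on the board: `N#Cc1ccc(/[N:9]=[CH:6]/[C:8](C(F)(F)F)=[N+:4]=[N-:2])cc1>>N#Cc1ccc(-[n:9]2[cH:6][c:8](C(F)(F)F)[n:4][n:2]2)cc1`. On the left, N9 carries the aryl ring, with the cyano group para to N9, and N9 is double-bonded to C6. C6 carries one hydrogen and is joined to C8. C8 carries the trifluoromethyl group and the diazo unit, in which N4 is the formally positive nitrogen and N2 the formally negative one at the end of the chain. On the right, N2 is bonded to N9: N9-N2 forms, the one new bond as drawn. The aryl ring stays on N9, the hydrogen stays on C6 and the trifluoromethyl group stays on C8. The product is a five-membered ring with three nitrogens in a row. In the ring as drawn, C6-C8 gains double-bond character, and N9-C6 and C8-N4 each drop to a single bond. The step drawn here, read from left to right, is a ring closure of an alpha-diazoimine to a 1,2,3-triazole.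

How high is the saddle point between these two ends of the path? How far does that number move when we change the kind of energy we quote? How far does it move when we keep the geometries and change the level of theory? And where does the step end?

We need one reference barrier to start from. Here the level is ωB97M-V/def2-TZVP//B3LYP-D3(BJ)/def2-SVP in the gas phase, energies are told in electronic energy and a barrier is measured from the minimum at the reactant end of the path, save where something else is named. For the closure of the ring, the calculation finds an 8.9 kcal/mol barrier above the minimum at the reactant end of the path, in electronic energy at ωB97M-V/def2-TZVP//B3LYP-D3(BJ)/def2-SVP in the gas phase.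

Now we walk through the kinds of energy, beginning from that bare electronic energy. Zero-point energy is the next term, and with it the step carries an 8.6 kcal/mol barrier above the minimum at the reactant end of the path, in electronic energy with zero-point energy at ωB97M-V/def2-TZVP//B3LYP-D3(BJ)/def2-SVP in the gas phase. The enthalpy of activation is the enthalpy of the saddle point minus that of the reactant minimum, with zero-point and thermal energy counted in on both. For our step, the enthalpy gives an 8.1 kcal/mol barrier above the minimum at the reactant end of the path, in enthalpy at ωB97M-V/def2-TZVP//B3LYP-D3(BJ)/def2-SVP in the gas phase. Free energy is the next kind, and the harmonic treatment gives a 9.3 kcal/mol barrier above the minimum at the reactant end of the path, in free energy (harmonic, 1 atm) at ωB97M-V/def2-TZVP//B3LYP-D3(BJ)/def2-SVP in the gas phase. Changing how the low modes are treated gives a 9.3 kcal/mol barrier above the minimum at the reactant end of the path, in free energy (low modes after Grimme, 1 atm) at ωB97M-V/def2-TZVP//B3LYP-D3(BJ)/def2-SVP in the gas phase. The standard state is the remaining choice. With harmonic modes, it gives a 9.3 kcal/mol barrier above the minimum at the reactant end of the path, in free energy (harmonic, 1 M) at ωB97M-V/def2-TZVP//B3LYP-D3(BJ)/def2-SVP in the gas phase. With the low modes treated after Grimme, it gives a 9.3 kcal/mol barrier above the minimum at the reactant end of the path, in free energy (low modes after Grimme, 1 M) at ωB97M-V/def2-TZVP//B3LYP-D3(BJ)/def2-SVP in the gas phase.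

Now the level of theory. Level after level on the same structures (the saddle point and the minima on both sides, from B3LYP-D3(BJ)/def2-SVP), the barrier in electronic energy above the minimum at the reactant end of the path in the gas phase reads 6.3 kcal/mol at B3LYP-D3(BJ)/def2-SVP, 9.7 kcal/mol at M06-2X/6-31G(d), 8.7 kcal/mol at ωB97X-D/6-311+G(d,p), 9.3 kcal/mol at ωB97X-D/def2-TZVP and 8.9 kcal/mol at ωB97M-V/def2-TZVP. Against the geometry's own level, from B3LYP-D3(BJ)/def2-SVP to M06-2X/6-31G(d)//B3LYP-D3(BJ)/def2-SVP the barrier, counted from the minimum at the reactant end of the path, rises by 3.4 kcal/mol; both barriers are in electronic energy in the gas phase. Next on the board, from B3LYP-D3(BJ)/def2-SVP to ωB97X-D/6-311+G(d,p)//B3LYP-D3(BJ)/def2-SVP the barrier, counted from the minimum at the reactant end of the path, rises by 2.4 kcal/mol; both barriers are in electronic energy in the gas phase. And for the remaining pair, from B3LYP-D3(BJ)/def2-SVP to ωB97X-D/def2-TZVP//B3LYP-D3(BJ)/def2-SVP the barrier, counted from the minimum at the reactant end of the path, rises by 3.0 kcal/mol; both barriers are in electronic energy in the gas phase.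

Where does the step lead? The path ends with a -18.0 kcal/mol reaction energy between the minima at the two ends of the path, in electronic energy at B3LYP-D3(BJ)/def2-SVP in the gas phase. The closure comes out at a -22.3 kcal/mol reaction energy between the minima at the two ends of the path, in electronic energy at ωB97M-V/def2-TZVP//B3LYP-D3(BJ)/def2-SVP in the gas phase.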